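I start with what is drawn. The hydroxy member is `C/[CH:2]=[C:6](\O)[CH:5]=[O:8]`, and it goes to `CC1OC=C1O`. The hydrogen member is `C/[CH:2]=[CH:6]/[CH:5]=[O:8]`, and it goes to `C[CH:2]1[CH:6]=[CH:5][O:8]1`. In both, C2 carries a methyl group and is joined to C6. C6 is joined to C5, and C5 carries O8. C2-O8 forms, and a ring closes. The reacting atoms form a ring of four atoms at the transition state. C6-C2 drops to a single bond. The link between C5 and C6 rises to a double bond. C5-O8 drops to a single bond.

What is changed? Only the group on C6, a hydroxy group or a hydrogen. C6 takes no part in the new bond. It sits next to C2, one end of that bond, and next to C5.

Now a guess from the structures alone. The forecaster reasoned that the hydroxy reactant would rest with its hydroxy hydrogen turned toward O8. It reasoned that O8 would have to turn toward C2 to close the ring, and that this contact would then be given up. The forecaster thought that this cost would be added to the barrier, since the barrier is counted from the reactant minimum. It also expected O8 to act as the nucleophilic end and C2 as the electrophilic end. The hydroxy group would push electron density onto C2, and C2 should then accept O8 less well. The forecaster expected the hydrogen member to have the lower barrier.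

I need energies now, and what follows is electronic energy at ωB97M-V/def2-TZVP on geometries from B3LYP-D3(BJ)/def2-SVP in the gas phase wherever nothing else is named, with each barrier counted from the minimum at the reactant end of the path. On which member comes out where, the blind forecast that the hydrogen member would have the lower barrier holds: the barrier in electronic energy above the minimum at the reactant end of the path at ωB97M-V/def2-TZVP//B3LYP-D3(BJ)/def2-SVP in the gas phase for the hydrogen member, 49.8 kcal/mol, is lower than that for the hydroxy member, 55.4 kcal/mol. The blind forecast of 4.0 kcal/mol for the gap by which the hydrogen member would lie below the other, both barriers taken in electronic energy above the minimum at the reactant end of the path at ωB97M-V/def2-TZVP//B3LYP-D3(BJ)/def2-SVP in the gas phase, came out 1.6 kcal/mol too small, which counts as a hit. Taken from one member to the other, the barrier in electronic energy above the minimum at the reactant end of the path at ωB97M-V/def2-TZVP//B3LYP-D3(BJ)/def2-SVP in the gas phase of the hydroxy member lies 5.6 kcal/mol above that of the hydrogen member.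

Next I ask where each step ends. In the calculation, the reaction energy in electronic energy between the minima at the two ends of the path at ωB97M-V/def2-TZVP//B3LYP-D3(BJ)/def2-SVP in the gas phase for the hydroxy member, 27.5 kcal/mol, is higher than that for the hydrogen member, 24.1 kcal/mol.

Now the two saddle points. A word on definitions: the charges are IAO charges and the bond orders are of Wiberg's kind, in the IAO basis, at B3LYP-D3(BJ)/def2-SVP. As to position on the path, the transition state is central in both members. I check the new bond and its oxygen end, and the two members are about the same in the share of its change in bond order that C2-O8 has made and the charge on O8, all at the transition state. That leaves the carbon end, next to the changed group. There the charge on C2 at the transition state of the hydroxy member, 0.07 e, is more negative than that at the transition state of the hydrogen member, 0.11 e.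

Which charge on C2 goes with which barrier in this pair? In this pair the lower barrier in electronic energy above the minimum at the reactant end of the path at ωB97M-V/def2-TZVP//B3LYP-D3(BJ)/def2-SVP in the gas phase goes with the more positive charge on C2 at the transition state.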